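When the group on the methylene beside the triple bond changes, which distance at the transition state changes along with the barrier?

What do all five members share? Each joins the same ketene, `O=C=C(Cl)Cl`, to a terminal alkyne. For the 3-chlorophenyl member that alkyne is `C#CCc1cccc(Cl)c1`, and the whole reaction is drawn as `O=[C:8]=[C:1](Cl)Cl.Clc1cccc(C[C:4]#[CH:3])c1>>O=[C:8]1[C:1](Cl)(Cl)[C:4](Cc2cccc(Cl)c2)=[CH:3]1`. C1 is the ketene carbon with the two chlorines, C8 the ketene carbon with the oxygen, C3 the alkyne carbon with the hydrogen, and C4 the inner alkyne carbon. These labels mean the same atoms in all five members. Two bonds form, C1-C4 and C8-C3. C1-C8 drops to a single bond, and C3-C4 drops to a double bond. The drawing fixes which atom meets which, so the hydrogen-bearing alkyne carbon ends up beside the ketone carbon, and the substituted alkyne carbon beside the carbon with the two chlorines. Each product holds a ring of four carbons.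

Where do the members differ? Only in the group on the methylene that hangs on C4. The atom of that group bonded to the methylene stands two bonds from C4, and nothing at C1, C8 or C3 changes as drawn.

How do the groups sort? The 3-chlorophenyl, 2-chlorophenyl and 2-fluorophenyl members carry a benzene ring on that methylene, with one halogen on the ring. In `C#CCc1ccccc1Cl` and `C#CCc1ccccc1F` the halogen stands on the ring carbon next to the point of attachment. In the 3-chlorophenyl member one ring carbon lies between the two. The methoxymethyl and 1,3-dioxolan-2-yl members carry a saturated carbon there, bonded to oxygen: one oxygen in `C#CCCOC`, and two in `C#CCC1OCCO1`, where they belong to a five-membered ring. Three questions stand open. Does the barrier part the phenyl members from those with oxygen? Does chlorine against fluorine at the same ring place matter? Does the place of the chlorine on the ring matter?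

How high are the barriers, then? The level is ωB97M-V/def2-TZVP//B3LYP-D3(BJ)/def2-SVP in the gas phase, the energies are given in electronic energy and a barrier is counted from the complex of the two partners, unless something else is named. On that basis, in rising order of the barrier in electronic energy above the complex of the two partners at ωB97M-V/def2-TZVP//B3LYP-D3(BJ)/def2-SVP in the gas phase: the 1,3-dioxolan-2-yl member, 16.5 kcal/mol, and the methoxymethyl member, 16.8 kcal/mol, about the same; the 2-chlorophenyl member, 19.1 kcal/mol, and the 2-fluorophenyl member, 19.1 kcal/mol, about the same; the 3-chlorophenyl member, 20.4 kcal/mol. The series covers a range of 3.9 kcal/mol between the lowest and the highest value of the barrier in electronic energy above the complex of the two partners at ωB97M-V/def2-TZVP//B3LYP-D3(BJ)/def2-SVP in the gas phase in the series.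

Does the reaction energy run along with these barriers? Turning to the whole path, in rising order of the reaction energy in electronic energy between the minima at the two ends of the path at ωB97M-V/def2-TZVP//B3LYP-D3(BJ)/def2-SVP in the gas phase: the methoxymethyl member, -54.6 kcal/mol; the 2-chlorophenyl member, -52.3 kcal/mol, and the 2-fluorophenyl member, -52.2 kcal/mol, and the 1,3-dioxolan-2-yl member, -51.7 kcal/mol, and the 3-chlorophenyl member, -51.6 kcal/mol, about the same.

The next question concerns the bonds themselves. The bond orders are of Wiberg's kind, in the IAO basis, at B3LYP-D3(BJ)/def2-SVP. Which of the two new bonds has come further when the system crosses the saddle point? The transition state is early in all five members. C1-C4 has covered 6% of the way to its product bond order at the transition state of the methoxymethyl member, while C8-C3 has covered 40% of the way to its product bond order. Among the phenyl members, C1-C4 has covered 9% of the way to its product bond order at the transition state of the 2-chlorophenyl member, while C8-C3 has covered 48% of the way to its product bond order. The same question for the remaining phenyl members has this answer: at the transition state of the 2-fluorophenyl member, C1-C4 is less advanced than C8-C3, and C8-C3 is further along than C1-C4 at the transition state of the 3-chlorophenyl member.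

Which length, then, moves with the barrier? Take the new bond at the ketone carbon. In rising order of the length of C8-C3 at the transition state: the 2-chlorophenyl member, 1.79 Å, and the 2-fluorophenyl member, 1.79 Å, about the same; the 3-chlorophenyl member, 1.83 Å, and the 1,3-dioxolan-2-yl member, 1.85 Å, about the same; the methoxymethyl member, 1.89 Å. Does this distance go along with the barrier?

Among the five members, in five of the seven pairs that differ in both, the lower barrier in electronic energy above the complex of the two partners at ωB97M-V/def2-TZVP//B3LYP-D3(BJ)/def2-SVP in the gas phase goes with the longer C8-C3 distance at the transition state, in the other two with the shorter: the two do not go one way together; in one further pair the barrier differs though that distance does not.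

Next comes C1-C4, the new bond at the carbon with the two chlorines. In rising order of the length of C1-C4 at the transition state: the 2-chlorophenyl member, 2.83 Å, and the 2-fluorophenyl member, 2.84 Å, and the 3-chlorophenyl member, 2.84 Å, about the same; the methoxymethyl member, 2.94 Å, and the 1,3-dioxolan-2-yl member, 2.95 Å, about the same. Does this second distance go along with the barrier?

Among the five members, in every pair that differs in both, the lower barrier in electronic energy above the complex of the two partners at ωB97M-V/def2-TZVP//B3LYP-D3(BJ)/def2-SVP in the gas phase goes with the longer C1-C4 distance at the transition state; in two further pairs the barrier differs though that distance does not.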